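`Fc1c(F)c(F)c([N:1]=[N+:4]=[N-:7])c(F)c1F.CC(=O)[C:9](C)=[CH2:3]`

Two bonds have to be made, N1-C3 and N7-C9, to get from the left side to the right side of `Fc1c(F)c(F)c([N:1]=[N+:4]=[N-:7])c(F)c1F.CC(=O)[C:9](C)=[CH2:3]>>CC(=O)[C@:9]1(C)[N:7]=[N:4][N:1](c2c(F)c(F)c(F)c(F)c2F)[CH2:3]1`. None has to be broken outright. C3-C9 drops to a single bond, and N1-N4 drops to a single bond. The step drawn here, read from left to right, is a 1,3-dipolar cycloaddition of an azide to an alkene.

Take the first partner, `[N-:7]=[N+:4]=[N:1]c1c(F)c(F)c(F)c(F)c1F`. It has a chain of three nitrogens, N1, N4 and N7, with the formal plus charge on N4 and the formal minus charge on N7. N1 is the nitrogen that holds the benzene ring, and that ring carries five fluorines. The second partner, `[CH2:3]=[C:9](C)C(C)=O`, has a carbon-carbon double bond between C3 and C9. C3 is a bare methylene end. C9 has no hydrogen: it holds a methyl group and an acetyl group.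

On the right, `CC(=O)[C@@:9]1(C)[CH2:3][N:1](c2c(F)c(F)c(F)c(F)c2F)[N:4]=[N:7]1` holds a ring of five atoms, made up of N1, N4, N7, C9 and C3. N1 keeps the fluorinated benzene ring and now also holds C3. C9 keeps its methyl and acetyl groups and now also holds N7. Each new bond joins a nitrogen to a carbon: N1 goes to the methylene end, and N7 goes to the end with the acetyl group.

What I want from this pair is plain: how high the climb is, where its top lies, and where the step ends up.

In what comes next, energies are given in electronic energy at B3LYP-D3(BJ)/def2-SVP in the gas phase and a barrier is counted from the complex of the two partners, unless something else is named. Likewise, by bond order is meant the Wiberg bond order in the IAO basis, by charge the IAO charge.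

Watch N1 with C3 and N7 with C9 on the climb: 24% into the stretch of the path in which the bonds change, the electronic energy at B3LYP-D3(BJ)/def2-SVP in the gas phase stands at 18.7 kcal/mol above the complex of the two partners; N1-C3 is 2.28 Å long (bond order 0.17), N7-C9 is 2.45 Å long (0.12).

Now for the top of the climb. Where does the transition state lie? The transition state lies at 43% of the stretch of the path in which the bonds change. How far have the bond changes come at that point? Judged by how far the bond changes have come at the transition state, 34% on average (under 40% early, over 60% late), the transition state is early; the per cent of the stretch says where it lies on the way, which is another measure. How high is it? The calculation finds a barrier that comes to 21.4 kcal/mol above the complex of the two partners, in electronic energy at B3LYP-D3(BJ)/def2-SVP in the gas phase. Right beside it stands a barrier that comes to 24.3 kcal/mol above the complex of the two partners, in electronic energy at ωB97M-V/def2-TZVP//B3LYP-D3(BJ)/def2-SVP in the gas phase.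

In the computed transition state the reacting atoms form a ring of five atoms, and the carbonyl group on C9 is s-cis, with its oxygen on the same side of its bond to C9 as the double bond C3-C9. Along the path the bonds change in one stage.

Now take N1-C3 and N7-C9 once more, on the other side of the transition state: 96% into the stretch of the path in which the bonds change, the electronic energy at B3LYP-D3(BJ)/def2-SVP in the gas phase stands at 7.1 kcal/mol below the complex of the two partners; N1-C3 is 1.54 Å long (bond order 0.91), N7-C9 is 1.64 Å long (0.86). At 96% of that stretch the path is not yet at its end: the energy there lies 7.8 kcal/mol above the minimum at the product end of the path. Over the whole step the calculation has a reaction energy that comes to -14.9 kcal/mol between the minima at the two ends of the path, in electronic energy at B3LYP-D3(BJ)/def2-SVP in the gas phase.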